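A: The forecaster had the drawn structures, the bonds that change, the level, the medium and the question in front of it. It had no number of the calculation, neither an energy nor a distance. This is the step it looked at: `CN(C)c1ccc([C@H:8]([CH:1]=[CH2:5])[O:9][C:3]#[N:7])cc1>>CN(C)c1ccc(/[CH:8]=[CH:1]/[CH2:5][N:7]=[C:3]=[O:9])cc1`.

B: What do we call it?

A: As drawn, from left to right, this step is a [3,3]-sigmatropic rearrangement of an allylic cyanate or thiocyanate to an isocyanate or isothiocyanate.

B: Then read the structures for me, atom by atom.

A: On the left, C8 carries one hydrogen, an aryl ring with a para dimethylamino group, the oxygen O9 and the vinyl carbon C1. C1 is double-bonded to C5, a terminal methylene with no substituent. O9 is bonded to C3, and C3 is triple-bonded to N7. On the right, C8 and C1 share the double bond, C5 is a methylene bonded to N7, and C3 sits between N7 and O9 with a double bond to each.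

B: So which bonds change?

A: O9-C8 breaks and N7-C5 forms. C8-C1 rises to a double bond, C1-C5 drops to a single bond, C3-O9 rises to a double bond, and N7-C3 drops to a double bond. The reacting atoms C8, C1, C5, N7, C3 and O9 form a ring of six atoms at the transition state.

B: Where on the path did the forecaster place that transition state?

A: The forecaster reasoned that the cumulated isocyanate should be much more stable than the oxygen-bound nitrile. It concluded that the transition state should be early.

B: And the height of the barrier?

A: The forecaster argued that the donor aryl group should lower the cost of stretching the carbon-oxygen bond. It concluded that the barrier should lie below that of a plain alkyl allylic cyanate.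

B: What about the two bonds at the transition state?

A: The forecaster pictured positive charge spreading from C8 into the ring and onto the amino nitrogen. It reasoned that the cyanate fragment would carry negative charge on its nitrogen and oxygen. The forecaster expected O9-C8 to be long and still unbroken, and it expected N7-C5 to be longer still.

B: Now the calculation. What kind of point have we got?

A: The optimised saddle point has a single imaginary frequency of 148i cm-1. Of the stretching of the two forming and breaking bonds in the imaginary mode, N7-C5 makes up 45%.

B: Take the forming bond.

A: The path finishes with an N7-C5 distance of 1.45 Å at the product end of the path. The optimised transition state has an N7-C5 distance of 2.88 Å at the transition state. The forecast of 2.45 Å for N7-C5 turned out 0.43 Å too short.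

B: And the bond that breaks?

A: The path starts from an O9-C8 distance of 1.50 Å at the reactant end of the path. At the saddle the structure shows an O9-C8 distance of 1.98 Å at the transition state. The forecast of 2.25 Å for O9-C8 turned out 0.27 Å too long.

B: Distances are one measure. What about the bonding itself?

A: By bond order is meant the Wiberg bond order in the IAO basis, by charge the IAO charge, at B3LYP-D3(BJ)/def2-SVP. The structure has a bond order of 0.07 for N7-C5 at the transition state and a bond order of 0.37 for O9-C8. Around the ring stand a bond order of 1.42 for C3-O9 and a bond order of 2.50 for N7-C3. The carbon chain has a bond order of 1.20 for C8-C1 and a bond order of 1.77 for C1-C5.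

B: How far has each of the two main bonds come?

A: N7-C5 has made 6% of its change in bond order. O9-C8 has made 55% of its change in bond order. The two forming and breaking bonds have made 31% of their change in bond order on average, with a synchronicity of 0.21 at the transition state. As for the position of the saddle point on the path, the blind forecast that the transition state would be early holds: the saddle point is early.

B: That leaves the energies.

A: The level is ωB97M-V/def2-TZVP//B3LYP-D3(BJ)/def2-SVP in the gas phase, the energies are given in electronic energy and a barrier is counted from the reactant at its lowest located minimum, unless something else is named. The step carries a reaction energy that comes to -27.8 kcal/mol in electronic energy between the reactant and the product, each at its lowest located minimum at ωB97M-V/def2-TZVP//B3LYP-D3(BJ)/def2-SVP in the gas phase.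

B: How high is the barrier on the way there?

A: Keeping the structures of the saddle point and of the minima on both sides as B3LYP-D3(BJ)/def2-SVP gave them, the barrier in electronic energy above the reactant at its lowest located minimum in the gas phase is 6.2 kcal/mol at B3LYP-D3(BJ)/def2-SVP, 14.3 kcal/mol at M06-2X/6-31G(d), 12.6 kcal/mol at M06-2X/def2-TZVP, 13.0 kcal/mol at ωB97X-D/def2-SVP and 11.8 kcal/mol at ωB97M-V/def2-TZVP. The blind forecast of 17.0 kcal/mol for the barrier in electronic energy above the reactant at its lowest located minimum at ωB97M-V/def2-TZVP//B3LYP-D3(BJ)/def2-SVP in the gas phase turned out 5.2 kcal/mol too high.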